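Groups first. I look at the reacting atoms in `N#CC[N:5]=[N+:6]=[N-:1].C[C:4](C1CCC1)=[CH2:7]>>C[C@@:4]1(C2CCC2)[N:5](CC#N)[N:6]=[N:1][CH2:7]1`. N5 of the azide carries a cyanomethyl group. N1 is the free end of the azide. C4 of the alkene carries a methyl group and a cyclobutyl ring. C7 is a plain methylene end.

As drawn, from left to right, this step is a 1,3-dipolar cycloaddition of an azide to an alkene.

Two bonds form: N5-C4 and N1-C7. C4-C7 drops to a single bond. N5-N6 drops to a single bond. The product ring holds N5, N6, N1, C7 and C4, five atoms.

How high is the climb? The forecaster expected the cyanomethyl group to lower the azide's orbitals and help slightly. It reasoned that the two alkyl groups on C4 would make the alkene a poorer partner and push the barrier upward. It thought that additions of azides to unactivated alkenes were slow by nature.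

And the energy of the whole step? The forecaster expected a clearly negative reaction energy. It reasoned that two pi bonds would give way to two sigma bonds. It thought that the new ring would be high in energy and that the quaternary carbon at C4 would reduce the gain.

Now I need a number. The setting, unless another is named: electronic energy, ωB97M-V/def2-TZVP//B3LYP-D3(BJ)/def2-SVP, the gas phase, with a barrier measured from the separated molecules. For this step the calculation finds an 18.0 kcal/mol barrier in electronic energy above the separated molecules at ωB97M-V/def2-TZVP//B3LYP-D3(BJ)/def2-SVP in the gas phase. The blind forecast of 24.0 kcal/mol for the barrier in electronic energy above the separated molecules at ωB97M-V/def2-TZVP//B3LYP-D3(BJ)/def2-SVP in the gas phase lies 6.0 kcal/mol over the calculated value.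

I stay on this saddle point and change the kind of energy. Next in line I have a 19.0 kcal/mol barrier in electronic energy with zero-point energy above the separated molecules at ωB97M-V/def2-TZVP//B3LYP-D3(BJ)/def2-SVP in the gas phase. Beside it stands an 18.5 kcal/mol barrier in enthalpy above the separated molecules at ωB97M-V/def2-TZVP//B3LYP-D3(BJ)/def2-SVP in the gas phase.

The free energy of activation is the free-energy gap between the saddle point and the starting molecules, the quantity that governs the rate. I note a 31.9 kcal/mol barrier in free energy (harmonic, 1 atm) above the separated molecules at ωB97M-V/def2-TZVP//B3LYP-D3(BJ)/def2-SVP in the gas phase. Another treatment comes next. I write down a 32.6 kcal/mol barrier in free energy (low modes after Grimme, 1 atm) above the separated molecules at ωB97M-V/def2-TZVP//B3LYP-D3(BJ)/def2-SVP in the gas phase. Then the standard state. I add a 30.7 kcal/mol barrier in free energy (low modes after Grimme, 1 M) above the separated molecules at ωB97M-V/def2-TZVP//B3LYP-D3(BJ)/def2-SVP in the gas phase.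

Back to electronic energy, and on to the level of theory. The structures stay fixed. On the geometries optimised at B3LYP-D3(BJ)/def2-SVP, the saddle point's and those of the minima on both sides, the barrier in electronic energy above the separated molecules in the gas phase comes to 10.6 kcal/mol at B3LYP-D3(BJ)/def2-SVP, 16.3 kcal/mol at ωB97X-D/6-311+G(d,p), 15.0 kcal/mol at ωB97X-D/def2-SVP, 19.6 kcal/mol at ωB97X-D/def2-TZVP and 18.0 kcal/mol at ωB97M-V/def2-TZVP.

I keep one reference and compare one level with it. With B3LYP-D3(BJ)/def2-SVP as the reference, ωB97X-D/def2-TZVP//B3LYP-D3(BJ)/def2-SVP gives a barrier, counted from the separated molecules, that is 9.0 kcal/mol higher, in electronic energy in the gas phase.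

Solvent comes last. At B3LYP-D3(BJ)/def2-SVP, in electronic energy, a conductor-like polarizable continuum model of acetonitrile in place of the gas phase raises the barrier, counted from the separated molecules, by 1.3 kcal/mol.

Where does the step lead? The path ends with a reaction energy of -29.1 kcal/mol in electronic energy between the minima at the two ends of the path at ωB97M-V/def2-TZVP//B3LYP-D3(BJ)/def2-SVP in the gas phase. The separated sides show a reaction energy of -33.5 kcal/mol in electronic energy between the separate, relaxed molecules of the two sides at ωB97M-V/def2-TZVP//B3LYP-D3(BJ)/def2-SVP in the gas phase. The blind forecast of -26.0 kcal/mol for the reaction energy in electronic energy between the separate, relaxed molecules of the two sides at ωB97M-V/def2-TZVP//B3LYP-D3(BJ)/def2-SVP in the gas phase lies 7.5 kcal/mol over the calculated value.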